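`C[Si](C)(C)C/[N:5]=[C:7](\C)[O:4][C:9](C)=O>>C[Si](C)(C)C[N:5]([C:9](C)=O)[C:7](C)=[O:4]`

`COC/[N:5]=[C:7](\C)[O:4][C:9](C)=O>>COC[N:5]([C:7](C)=[O:4])[C:9](C)=O`

Taken from left to right as drawn, the one reaction is a Mumm rearrangement and so is the other.

The two reactions differ in the group on N5: in the (trimethylsilyl)methyl member it is a methylene carbon bearing a trimethylsilyl group, and in the methoxymethyl member a methylene carbon bearing a methoxy group. Everything else in the drawings is common to both members, and the atom labels are the same in each. On the left-hand side of each reaction stands one open-chain molecule in which N5 is double-bonded to C7, and C7 is single-bonded to O4. O4 in turn carries C9, the carbonyl carbon of an acetyl group. On the right-hand side stands one open-chain molecule in which N5 carries three carbons: the methylene carbon of the varied group, C7 and C9. C7 and C9 are both carbonyl carbons of acetyl groups there. In both members, N5-C9 forms and O4-C9 breaks. C7-N5 drops to a single bond, and C7-O4 rises to a double bond. The varied group stands directly on N5 on each side, and N5 is itself an atom whose bonds change. The silicon atom of the one member and the ether oxygen of the other are bonded to the methylene carbon, one atom away from N5.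

Structures are not part of the comparison: reactants and products are those of B3LYP-D3(BJ)/def2-SVP, and so are the harmonic frequencies; the level B3LYP-D3(BJ)/def2-SVP and the gas phase are common to the four reaction energies; either member's reaction energy is a difference between the reactant and the product, each at its lowest located minimum: right-hand side less left-hand side; lower means further towards the negative; at 1.0 kcal/mol or less apart, two reaction energies are too close to call; each free energy is that of ideal gases at 1 atm and 298.15 K. In electronic energy the reaction energy of the (trimethylsilyl)methyl member is -16.1 kcal/mol and that of the methoxymethyl member -20.4 kcal/mol; the two differ by 4.3 kcal/mol, with the methoxymethyl member the lower. Taken in free energy, the reaction energy is -14.3 kcal/mol in the (trimethylsilyl)methyl member's case and -18.0 kcal/mol in the methoxymethyl member's; the two differ by 3.7 kcal/mol, with the methoxymethyl member the lower. The difference, the methoxymethyl member's reaction energy less the (trimethylsilyl)methyl member's, is what a formal exchange would cost or give: the methoxymethyl member's reaction forwards together with the (trimethylsilyl)methyl member's backwards. As the kind of energy changes, the (trimethylsilyl)methyl member's reaction energy shifts by +1.8 kcal/mol, the methoxymethyl member's by +2.4 kcal/mol: the difference goes from -4.3 kcal/mol to -3.7 kcal/mol, a change of 0.6 kcal/mol. In this class, where 136 pairs of 109 reactions are counted, by size, reaction energies shift by 1.6 kcal/mol in the median and differences change by 0.6 kcal/mol; eight in ten differences change by no more than 1.0 kcal/mol; a lower member is named in electronic energy in 96 pairs; in free energy that member stays lower in 91, gives way in none, and the call is too close in 5; this pair is part of that count. Looking ahead to the next pair of this class, no correction is applied: the difference in electronic energy is taken over in free energy, and eight times out of ten that misses by 1.0 kcal/mol or less; in 91 of the 96 ranked pairs the lower member stays the same; the 0.6 kcal/mol of a difference compares with 1.6 kcal/mol for a reaction energy on its own: at least double; whether the harmonic treatment is right in itself, these counts do not say. For this pair the rule is off by 0.6 kcal/mol, a miss within the 1.0 kcal/mol that covers eight pairs in ten; in electronic energy as in free energy, the lower reaction energy belongs to the methoxymethyl member.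

How often such an estimate holds was counted on some computed cases of the class; for further cases it may hold less often.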